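I start with what is drawn: `c1cc([C:5](c2ccoc2)=[O+:8][O-:2])co1.[NH3:9]>>c1cc([C:5](c2ccoc2)([O:8][OH:2])[NH2:9])co1`. The left partner holds two furan rings. Each ring is five-membered, with one oxygen in it. Both rings are attached to C5, each through a ring carbon. C5 has one more neighbour, O8, joined by a double bond. O8 carries a positive formal charge. O2 is attached to O8 and carries a negative formal charge. So the two oxygens form a chain on C5, and O2 is its open end. The other partner is ammonia: N9 is its nitrogen, and H9 is one of its three hydrogens.

Now the right side of the arrow. C5 holds both furan rings, O8 and N9, so it goes from three neighbours to four. The former H9 is bonded to O2, and O8 links C5 to O2. N9 keeps two hydrogens. The furan rings keep their bonds as drawn. I write down the changes. C5-N9 forms. O2-H9 forms. N9-H9 breaks. C5-O8 drops to a single bond. The step drawn here, read from left to right, is an addition of an N-H bond across a carbonyl oxide.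

I need my terms in place now. The setting, unless another is named: electronic energy, B3LYP-D3(BJ)/def2-SVP, the gas phase, with a barrier measured from the complex of the two partners. The bond orders are of Wiberg's kind, in the IAO basis.

I take C5, N9, O2 and H9 and see where they stand. In the calculation, the point at 2% of the stretch of the path in which the bonds change has an electronic energy at B3LYP-D3(BJ)/def2-SVP in the gas phase of 4.3 kcal/mol above the complex of the two partners, with 2.38 Å for C5-N9 (bond order 0.11), 2.03 Å for O2-H9 (0.06), 1.03 Å for N9-H9 (0.87).

Where does the transition state lie? The transition state lies at 45% of the stretch of the path in which the bonds change. How high is it? The computed climb comes out as a barrier of 9.2 kcal/mol in electronic energy above the complex of the two partners at B3LYP-D3(BJ)/def2-SVP in the gas phase. Beside it the calculation places a barrier of 9.5 kcal/mol in electronic energy above the complex of the two partners at ωB97M-V/def2-TZVP//B3LYP-D3(BJ)/def2-SVP in the gas phase.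

How far along are the forming and breaking bonds at the transition state? At the transition state the three forming and breaking bonds stand, on average, at 26% of their change in bond order; under 40% counts as early and over 60% as late, so it is early; the per cent of the stretch measures something else, the place on the way. Which stands further along there, C5-N9 or O2-H9? At the transition state, O2-H9 is less advanced than C5-N9. And how does C5-N9 compare with N9-H9? C5-N9 is further along than N9-H9 at the transition state.

Do O2-H9 and N9-H9 change together or one after the other? Along the path O2-H9 and N9-H9 change together. For H9, O2-H9 is half changed at 68% of the stretch of the path in which the bonds change, and N9-H9 is half changed at 68% of that stretch. Where on the stretch does C5-N9 reach its midpoint? C5-N9 is half changed at 50% of that stretch. The path runs in one stage.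

Now C5, N9, O2 and H9 once more. In the computed path, the point at 95% of the stretch of the path in which the bonds change has an electronic energy at B3LYP-D3(BJ)/def2-SVP in the gas phase of 19.7 kcal/mol below the complex of the two partners, with 1.50 Å for C5-N9 (bond order 0.97), 0.99 Å for O2-H9 (0.73), 1.72 Å for N9-H9 (0.14). The point at 95% of that stretch is not the path's end: its energy stands 3.5 kcal/mol above the minimum at the product end of the path. For the step the calculation gives a -23.2 kcal/mol reaction energy in electronic energy between the minima at the two ends of the path at B3LYP-D3(BJ)/def2-SVP in the gas phase.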